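Looking at `Fc1cc(F)cc([C:5]([CH2:2][O:1][CH:6]=[CH2:3])=[CH2:9])c1`, the forecaster thought at once of a sigmatropic shift of an allyl vinyl ether. We can read the skeleton off the board ourselves. O1 links the methylene C2 to the vinyl carbon C6, C6 is doubly bonded to C3, and C2 hangs on C5, which carries the difluorophenyl ring and the methylene C9. To reach `Fc1cc(F)cc([C:5](=[CH2:2])[CH2:9][CH2:3][CH:6]=[O:1])c1`, C3-C9 forms and O1-C2 breaks. C6-O1 rises to a double bond, and C2-C5 rises to a double bond. C3-C6 drops to a single bond, and C5-C9 drops to a single bond.

The forecaster reasoned that the aryl group sits on the middle carbon of the allyl part, so its influence should be limited. It reasoned that the ring would be conjugated with a double bond on either side of the step, so conjugation should be roughly conserved. The forecaster argued that any partial positive or radical character at C5 would be stabilised by the ring, which should pull the barrier somewhat below that of a plain aliphatic case. The two fluorines were expected to weaken that help only marginally. The forecaster pictured both bond changes as roughly balanced, and it expected the exchange of an alkene and an ether link for a carbonyl group and a carbon-carbon bond to release energy, which should keep the saddle point from being late. The new carbon-carbon contact was expected to be long, while the breaking carbon-oxygen bond should be stretched moderately.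

Now we turn to the optimised saddle point, where the reacting atoms form a ring of six atoms in a chair. It carries a single imaginary frequency of 517i cm-1, and the path has a single stage. We start with the new bond, which the calculation places as C3-C9 at 2.28 Å at the transition state. The forecast of 2.25 Å for C3-C9 was 0.03 Å too short, which counts as a hit. The ether bond begins as O1-C2 at 1.42 Å at the reactant end of the path, and the saddle point has O1-C2 at 1.86 Å at the transition state. On this second distance, the forecast of 1.95 Å for O1-C2 was 0.09 Å too long, which counts as a hit.

Next we ask how high the saddle point lies. A word on conventions: the level is ωB97X-D/def2-SVP//B3LYP-D3(BJ)/def2-SVP in the gas phase and the energies are given in electronic energy, unless something else is named; a barrier is counted from the minimum at the reactant end of the path. The computed climb comes out as a barrier of 32.1 kcal/mol in electronic energy above the minimum at the reactant end of the path at ωB97X-D/def2-SVP//B3LYP-D3(BJ)/def2-SVP in the gas phase. The blind forecast of 27.5 kcal/mol for the barrier in electronic energy above the minimum at the reactant end of the path at ωB97X-D/def2-SVP//B3LYP-D3(BJ)/def2-SVP in the gas phase was 4.6 kcal/mol too low.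

What remains is where along the path the saddle point stands. For that we need bond orders, and bond orders are Wiberg bond orders in the IAO basis and charges are IAO charges, at B3LYP-D3(BJ)/def2-SVP. In these terms C3-C9 has made 35% of its change in bond order at the transition state, and O1-C2 has made 49% of its change in bond order. We also note that on average the two forming and breaking bonds stand at 42% of their change in bond order. As for the position, the blind forecast that the transition state would be central holds: the saddle point is central.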